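Which bonds change in this step, between which named atoms, and what does each reacting atom bear on either side of it?

The ring of atoms in which the bonds change belongs to the reaction `NC([CH:2]=[O:3])[CH:4](O)[OH:8]>>NC([CH2:2][OH:3])[C:4](O)=[O:8]`: at the saddle point it has six atoms, C2, O3, H8, O8, C4 and H4. The steps of one class all share one pattern of changing bonds between the same elements; in this step a carbon-hydrogen bond forms, a hydrogen-oxygen bond forms, a carbon-hydrogen bond breaks, a hydrogen-oxygen bond breaks, a carbon-oxygen single bond becomes a double bond and a carbon-oxygen double bond becomes a single bond; the members are steps that start from one molecule, taken from two public data sets and computed anew. Membership goes by the changing bonds and by which of them share an atom, not by what else the molecule bears; the largest member has 10 non-hydrogen atoms.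

The reactant is a single molecule built on a central carbon that bears an amino group, a hydrogen and two further carbons. One of these is the aldehyde carbon C2, which holds one hydrogen and a double bond to O3. The other is C4, which holds H4 and two hydroxyl groups; O8 is the oxygen of one of them and carries H8, and the oxygen of the second has no label. On one side of the ring, C4-H4 breaks and C2-H4 forms. On the other side, O8-H8 breaks and O3-H8 forms. In the same step C4-O8 rises to a double bond and C2-O3 drops to a single bond. The product is serine, with a new carboxylic acid group at C4, in which O8 is the doubly bonded oxygen, and at C2 a methylene carbon bearing H4 and a new hydroxyl group made of O3 and the former H8.

In this class one molecule passes through the saddle point; level, geometries and harmonic frequencies: B3LYP-D3(BJ)/def2-SVP, gas phase; both barriers count from the minimum at the reactant end of the path. At absolute zero the vibrations still hold energy, the zero-point energy; its change up to the saddle point corrects the electronic barrier. The electronic barrier of this step, 44.0 kcal/mol, becomes 40.3 kcal/mol with zero-point energy: the correction amounts to -3.7 kcal/mol. The class is counted over 76 steps: their median correction is -4.2 kcal/mol, and four in five of them fall between -5.1 kcal/mol and -3.3 kcal/mol; the step told here lies inside that range. To estimate a further step of this class, take 4.2 kcal/mol off its electronic barrier and expect to be within 0.9 kcal/mol, as for at least four in five counted steps. Here: 44.0 kcal/mol less 4.2 kcal/mol leaves 39.8 kcal/mol, against 40.3 kcal/mol computed: 0.5 kcal/mol apart, inside the margin.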